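I start with the drawing: `[CH2:6]=[N+:5]=[N-:2].C[C:1]#[C:9]c1cccnc1>>C[C:1]1=[C:9](c2cccnc2)[N:2]=[N:5][CH2:6]1`. I read the left side atom by atom. In `[CH2:6]=[N+:5]=[N-:2]` the carbon C6 carries two hydrogens and is bonded to N5. N5 carries a formal plus charge. N2, at the end of the chain, carries a formal minus charge. C6-N5 and N5-N2 are both drawn double. The chain C6, N5, N2 has three atoms, and its two ends are the ones I watch. In `C[C:1]#[C:9]c1cccnc1` the triple bond runs between C1 and C9. C1 carries a methyl group. C9 carries a pyridine ring, joined through a ring carbon. So each alkyne carbon has one substituent, and the two substituents differ.

As drawn, from left to right, this step is a 1,3-dipolar cycloaddition of a diazo compound to an alkyne.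

Now the right side, `C[C:1]1=[C:9](c2cccnc2)[N:2]=[N:5][CH2:6]1`. I find a ring of five atoms: C1, C9, N2, N5, C6. The formal charges are gone. I count the new bonds. Two bonds form: C6-C1 and N2-C9. So C6 is now joined to the carbon with the methyl group, and N2 to the carbon with the pyridine ring. Each end of the chain has taken one alkyne carbon. C6-N5 drops to a single bond. C1-C9 is drawn triple on the left and double on the right. That settles the drawing.

The energies and the sequence lie beyond the drawing. I go to the path and fix the terms. Unless something else is named, barriers are counted from the complex of the two partners and given in electronic energy, in the gas phase, at B3LYP-D3(BJ)/def2-SVP. For the bonds, the bond orders are of Wiberg's kind, in the IAO basis and the charges are IAO charges.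

I put my finger on C6-C1 and N2-C9. 4% of the way along the stretch of the path in which the bonds change, the electronic energy at B3LYP-D3(BJ)/def2-SVP in the gas phase lies 13.8 kcal/mol above the complex of the two partners; C6-C1 measures 2.55 Å (bond order 0.08), N2-C9 measures 2.69 Å (0.05).

How high does the path climb? The calculation gives a barrier of 20.4 kcal/mol in electronic energy above the complex of the two partners at B3LYP-D3(BJ)/def2-SVP in the gas phase. Beside it stands a barrier of 22.7 kcal/mol in electronic energy above the complex of the two partners at ωB97M-V/def2-TZVP//B3LYP-D3(BJ)/def2-SVP in the gas phase.

Where does the transition state lie? The transition state lies at 28% of the stretch of the path in which the bonds change. Is that early or late? Early or late is judged here by the bond orders: on average the two forming bonds have come 25% of their way at the transition state (early under 40%, late over 60%), which makes it early; the place on the way, in per cent of the stretch, is a second measure.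

Now the two new bonds. Do C6-C1 and N2-C9 change together or one after the other? Along the path C6-C1 changes before N2-C9. Along the path the bonds change in one stage. By what point has each of them made half its change? C6-C1 has made half of its change by 37% of the stretch of the path in which the bonds change, and N2-C9 has made half of its change by 60% of that stretch.

I go back to C6-C1 and N2-C9 on the descent. 75% of the way along the stretch of the path in which the bonds change, the electronic energy at B3LYP-D3(BJ)/def2-SVP in the gas phase lies 14.2 kcal/mol below the complex of the two partners; C6-C1 measures 1.55 Å (bond order 0.96), N2-C9 measures 1.94 Å (0.70). The point at 75% of that stretch is not the path's end: its energy stands 33.5 kcal/mol above the minimum at the product end of the path. Computed, the step has a reaction energy of -47.7 kcal/mol in electronic energy between the minima at the two ends of the path at B3LYP-D3(BJ)/def2-SVP in the gas phase.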